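`Br[C:7](=[CH2:2])[CH:6]=[O:1].C1C[CH:5]=[CH:8]O1>>Br[C:7]1=[CH:6][O:1][C@@H:5]2CCO[C@@H:8]2[CH2:2]1`

`CC[C:7](=[CH2:2])[CH:6]=[O:1].C1C[CH:5]=[CH:8]O1>>CC[C:7]1=[CH:6][O:1][C@@H:5]2CCO[C@@H:8]2[CH2:2]1`

Read from left to right, both reactions drawn here are of one class: each is a hetero-Diels-Alder reaction of a heterodiene with an alkene.

The single change between the two structures is the group on C7 of the heterodiene: a bromine atom in the bromo member, an ethyl group in the ethyl member. Everything else in the drawings is identical. Each heterodiene is an unsaturated aldehyde: the terminal methylene carbon C2 is double-bonded to C7, and C7 is joined to the aldehyde carbon C6, which carries the carbonyl oxygen O1. The alkene partner in both is a dihydrofuran, a five-membered ring with one oxygen; its double bond joins C8 and C5, with C8 attached to the ring oxygen and C5 to a ring methylene. Two bonds form: C2-C8 and O1-C5. C2-C7, C6-O1 and C8-C5 each drop to a single bond, and C7-C6 rises to a double bond. Note for later: C7 itself forms neither new bond. It is an inner carbon of the heterodiene, directly next to C2, where C2-C8 forms. Each product is bicyclic: a six-membered ring of O1, C5, C8, C2, C7 and C6 shares C8 and C5 with the original five-membered ring. The bromine atom or ethyl group stays on C7, now doubly bonded to C6.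

A barrier means, for both members, the height above the separated molecules; the kind of energy and the level stay the same throughout: electronic energy, at B3LYP-D3(BJ)/def2-SVP; gaps of 1.0 kcal/mol or less are left uncalled; no structure is optimised anew in the solvent model: the geometries are the gas-phase ones.

In the gas phase one finds a barrier of 17.0 kcal/mol for the bromo member and of 21.2 kcal/mol for the ethyl member; the gap is 4.2 kcal/mol, and the lower barrier is the bromo member's.

In a conductor-like polarizable continuum model of toluene, the bromo member has a barrier of 17.7 kcal/mol and the ethyl member one of 21.7 kcal/mol; the bromo member's is the lower by 4.0 kcal/mol.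

Set against the gas phase, the conductor-like model of toluene moves the bromo member's barrier by +0.7 kcal/mol and the ethyl member's by +0.5 kcal/mol; with its sign, as the ethyl member's barrier less the bromo member's, the gap reads +4.2 kcal/mol and then +4.0 kcal/mol: a move of 0.2 kcal/mol.

Among 110 counted pairs that 138 reactions of the class form, by size, the median move is 0.5 kcal/mol for a barrier and 0.2 kcal/mol for a gap, and eight gaps of ten move by 0.6 kcal/mol or less; where the gap is called in the gas phase, in 65 pairs, the order holds in the conductor-like model of toluene in 63, turns in none and is too close to call in 2; this pair is one of those counted.

Turning to a further pair of the class, the gap in the conductor-like model of toluene is estimated as the gap in the gas phase, plus or minus 0.6 kcal/mol in eight cases of ten; a barrier by itself moves by 0.5 kcal/mol in the median, at least twice as far as a gap (0.2 kcal/mol); none of these numbers says how accurate the continuum model is.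

The gap of this pair moves by 0.2 kcal/mol, which lies within the 0.6 kcal/mol that covers eight cases of ten; and the order stands: the lower barrier is the bromo member's in the gas phase and in the conductor-like model of toluene.

How often such an estimate holds was counted on some computed cases of the class; for further cases it may hold less often.

Outside that comparison, on the same geometries, the more reliable ωB97M-V/def2-TZVP gives gas-phase barriers of 24.9 kcal/mol for the bromo member and 28.9 kcal/mol for the ethyl member.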